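How far apart do two kinds of calculation put the barrier of this step, and what do I allow for on a next one like it?

Let us begin with the drawing, `C[c:2]1[c:5](O)[n:1][nH][c:6]1O>>C[C:2]1=[C:5](O)[N:1]2N[C@:6]21O`: a methyl group sits on C2, and hydroxyl groups sit on C5 and C6, the two ring carbons next to C2. A class here gathers steps in which the same bonds change; in this step a carbon-nitrogen bond forms, an aromatic carbon-carbon bond becomes a double bond, an aromatic carbon-carbon bond becomes a single bond, two aromatic carbon-nitrogen bonds become single bonds and an aromatic nitrogen-nitrogen bond becomes a single bond; its fellow members are steps that start from one molecule, from two public data sets, recomputed here. The class takes in which changing bonds share an atom and leaves out all else in a structure; in size the members go up to 10 non-hydrogen atoms.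

The reactant is a pyrazole, a five-membered ring of three carbons and two adjacent nitrogens. N1 carries no hydrogen and is bonded to C5, while the unlabelled nitrogen carries a hydrogen and is bonded to C6. In this drawing C6 and N1 share that unlabelled nitrogen as a neighbour and have no bond between them. C6-N1 forms across the ring, C5-C2 rises to a double bond, and C6-C2 and C5-N1 each drop to a single bond. The product has two new rings sharing the C6-N1 bond: a three-membered ring of C6, N1 and the unlabelled nitrogen, and a four-membered ring of C6, C2, C5 and N1. C6 now bears its hydroxyl group and single bonds to C2, N1 and the unlabelled nitrogen, and it is drawn as a stereocentre. N1 now bears three single bonds, and C2 and C5, with the methyl group and a hydroxyl group, are the ends of the new double bond.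

Gas phase, electronic energies, barriers from the minimum at the reactant end of the path; the geometries come from B3LYP-D3(BJ)/def2-SVP. This step's barrier is 92.5 kcal/mol at B3LYP-D3(BJ)/def2-SVP and 87.0 kcal/mol at ωB97M-V/def2-TZVP: it moves by -5.5 kcal/mol. Its class, 55 steps computed alike, has a median of -5.1 kcal/mol for that change, with eight of ten from -5.6 kcal/mol to -4.1 kcal/mol: this step lies inside that span. For a next step of this class computed alike, add the class's median to its barrier at B3LYP-D3(BJ)/def2-SVP and allow 1.0 kcal/mol either way for the barrier at ωB97M-V/def2-TZVP: the sum lay that near in eight of ten or more of the steps counted. Taken as it is, this step's barrier at B3LYP-D3(BJ)/def2-SVP misses the one at ωB97M-V/def2-TZVP by 5.5 kcal/mol; the sum with the median, 87.4 kcal/mol, is 0.4 kcal/mol off, within the allowance. This step is itself among the 55 steps counted.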